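`C[S:3][O:1][CH2:6][C:4]#[C:7]CC#N`

Let's start with the ring of five atoms at the saddle point of this step, S3, O1, C6, C4 and C7, and with the reaction that passes through it: `C[S:3][O:1][CH2:6][C:4]#[C:7]CC#N>>C[S@@:3](=[O:1])[C:7](CC#N)=[C:4]=[CH2:6]`. What do you have on the left? An open chain: a methyl group on sulfur S3, then O1, then the methylene carbon C6, then the alkyne carbons C4 and C7, and on C7 a cyanomethyl group. You can call this a sulfenate ester. What do you have on the right? An allene, with C6 as its methylene end, C4 as its centre and C7 as the carbon that carries sulfur. S3 is now a sulfoxide sulfur, bearing its methyl group, O1 and C7, and the drawing gives it one configuration. No atom leaves the molecule and none enters, so the two sides are isomers.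

What has actually moved? Look at O1: it stays on S3 on both sides of the arrow. C6-O1 breaks at one end of the chain, and C7-S3 forms at the other. How many bonds are involved? One forms, one breaks, and three change order, all in the same step. The triple bond of the alkyne becomes one double bond of the allene, and the single bond to the methylene carbon becomes the other. The sulfur-oxygen single bond is drawn double in the sulfoxide. And C4? It keeps both its carbon neighbours, C6 and C7, and only its bond orders change. The methyl group and the cyanomethyl group stand outside all of this.

How high is the pass over this ring? That takes a calculation.

Each number in a solvent rests on single points at the gas-phase geometries, in electronic energy at B3LYP-D3(BJ)/def2-SVP, and is set against the gas phase; the barrier is counted from the minimum at the reactant end of the path; up to 0.5 kcal/mol counts as about the same. The calculation finds a barrier of 18.7 kcal/mol in the gas phase for this rearrangement. With the conductor-like model, acetonitrile raises the barrier by 1.5 kcal/mol; toluene raises it by 0.8 kcal/mol. With SMD, acetonitrile raises the barrier by 1.8 kcal/mol; toluene raises it by 1.2 kcal/mol. The conductor-like model and SMD lie within 0.5 kcal/mol of each other in the barrier, for each solvent. Charges are IAO charges. The labelled atoms are sulfur S3, oxygen O1, the methylene carbon C6 and the alkyne carbons C4 and C7; at them C7-S3 forms, C6-O1 breaks, C4-C6 rises to a double bond, O1-S3 rises to a double bond, and C7-C4 drops from a triple to a double bond. Signs aside, the labelled atoms bear 0.80 e more charge at the transition state than at the reactant end of the path. In every 100 steps computed alike whose labelled atoms bear over 0.10 e more charge, signs aside, at the transition state, acetonitrile in the conductor-like model lowers the barrier in 64, raises it in 16 and leaves it about the same in 20: this step belongs to the 16 with the higher barrier; in SMD acetonitrile raises this step's barrier.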